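Two new bonds have to be made in `CC(=O)N[C:9](CCC/[CH:6]=[CH:8]/[CH:2]=[CH2:1])=[CH2:7]>>CC(=O)N[C@@:9]12CCC[C@H:6]1[CH:8]=[CH:2][CH2:1][CH2:7]2`: C1-C7 and C6-C9. Reading the drawing, C1 is the open methylene end of the diene C1-C2-C8-C6, and C7 is the methylene end of the alkene whose other carbon, C9, carries the nitrogen of the acetyl amide group. A tether of three methylene groups links C9 to C6. No bond breaks outright: C7-C9 drops to a single bond, as do C1-C2 and C8-C6, and C2-C8 rises to a double bond. The drawn product therefore holds a six-membered ring of C1, C2, C8, C6, C9 and C7, fused at C6-C9 to a five-membered ring that contains the three tether carbons.

The step drawn here, read from left to right, is an intramolecular Diels-Alder reaction.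

The saddle point for this step has the trans shape, and it was optimised, along with the minima on both sides, at B3LYP-D3(BJ)/def2-SVP. Every other level named below is a single point on those geometries. As someone planning a synthesis, I have three questions. How high is the barrier to closing both bonds? How far does that number differ from level to level on these structures? What is the reaction energy at each level?

For everything that comes next, the level is B3LYP-D3(BJ)/def2-SVP in the gas phase and the energies are given in electronic energy, unless something else is named; a barrier is counted from the reactant at its lowest located minimum.

I take the shifts before the barriers, beginning with the level whose name differs in one term and keeps the basis set. Here, in electronic energy in the gas phase, the change from B3LYP-D3(BJ)/def2-SVP to B3LYP/def2-SVP//B3LYP-D3(BJ)/def2-SVP raises the barrier, counted from the reactant at its lowest located minimum, by 7.8 kcal/mol. Next the basis set changes and the rest of the name stays. For that case, in electronic energy in the gas phase, the change from B3LYP-D3(BJ)/def2-SVP to B3LYP-D3(BJ)/def2-TZVP//B3LYP-D3(BJ)/def2-SVP raises the barrier, counted from the reactant at its lowest located minimum, by 3.1 kcal/mol. The last level differs in both parts of its name. On that count, in electronic energy in the gas phase, the change from B3LYP-D3(BJ)/def2-SVP to ωB97M-V/def2-TZVP//B3LYP-D3(BJ)/def2-SVP raises the barrier, counted from the reactant at its lowest located minimum, by 5.1 kcal/mol.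

Now the barriers themselves, in the same order. The geometry's own level has a barrier of 24.0 kcal/mol in electronic energy above the reactant at its lowest located minimum at B3LYP-D3(BJ)/def2-SVP in the gas phase. The level of the first shift has a barrier of 31.8 kcal/mol in electronic energy above the reactant at its lowest located minimum at B3LYP/def2-SVP//B3LYP-D3(BJ)/def2-SVP in the gas phase. The change of basis set brings a barrier of 27.1 kcal/mol in electronic energy above the reactant at its lowest located minimum at B3LYP-D3(BJ)/def2-TZVP//B3LYP-D3(BJ)/def2-SVP in the gas phase. The last level shows a barrier of 29.1 kcal/mol in electronic energy above the reactant at its lowest located minimum at ωB97M-V/def2-TZVP//B3LYP-D3(BJ)/def2-SVP in the gas phase.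

That leaves the other end of the step, the drawn product against the drawn reactant. The geometry's own level has a reaction energy in electronic energy between the separate, relaxed molecules of the two sides at B3LYP-D3(BJ)/def2-SVP in the gas phase that comes to -29.9 kcal/mol. Beside it stands a reaction energy in electronic energy between the separate, relaxed molecules of the two sides at B3LYP/def2-SVP//B3LYP-D3(BJ)/def2-SVP in the gas phase that comes to -24.1 kcal/mol. Then comes a reaction energy in electronic energy between the separate, relaxed molecules of the two sides at B3LYP-D3(BJ)/def2-TZVP//B3LYP-D3(BJ)/def2-SVP in the gas phase that comes to -24.4 kcal/mol. The last level has a reaction energy in electronic energy between the separate, relaxed molecules of the two sides at ωB97M-V/def2-TZVP//B3LYP-D3(BJ)/def2-SVP in the gas phase that comes to -35.2 kcal/mol.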